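Reactant end of the path: `C[N+:8](=[CH2:3])[C-:5](C(=O)CC#N)[C:2](CC#N)=[O:1]`. N8 carries a methyl group, a double bond to the methylene carbon C3 and a single bond to C5. N8 bears the formal positive charge, C5 the formal negative one. C5 also holds two carbonyl groups, and each of those has a cyanomethyl group on its carbon. One carbonyl is C2 with its oxygen O1; the other stays out of the drawn changes. The whole step as drawn: `C[N+:8](=[CH2:3])[C-:5](C(=O)CC#N)[C:2](CC#N)=[O:1]>>C[N:8]1[CH2:3][O:1][C:2](CC#N)=[C:5]1C(=O)CC#N`. As drawn, from left to right, this step is a ring closure of an acyl azomethine ylide to a 4-oxazoline.

Reading the two sides against each other: one bond forms, C3-O1, and nothing is drawn as breaking. N8-C3 drops to a single bond. C2-O1 drops to a single bond. C5-C2 rises to a double bond. The drawn product has a five-membered ring and carries no formal charges. Going round that ring, the atoms are N8, C3, O1, C2 and C5. The methyl group stays on N8, and the cyanomethyl group stays on C2.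

Ground rules for these notes: what follows is electronic energy at B3LYP-D3(BJ)/def2-SVP in the gas phase wherever nothing else is named, with each barrier counted from the minimum at the reactant end of the path. Likewise, charges are IAO charges and bond orders are Wiberg bond orders in the IAO basis.

The pair to watch is C3 and O1, the methylene carbon and the carbonyl oxygen on C2: 1% into the stretch of the path in which the bonds change, the electronic energy at B3LYP-D3(BJ)/def2-SVP in the gas phase stands at 1.1 kcal/mol above the minimum at the reactant end of the path; C3-O1 is 2.43 Å long (bond order 0.14).

How high is the climb? The calculation finds a barrier of 3.2 kcal/mol in electronic energy above the minimum at the reactant end of the path at B3LYP-D3(BJ)/def2-SVP in the gas phase. Right beside it goes a barrier of 2.5 kcal/mol in electronic energy above the minimum at the reactant end of the path at ωB97M-V/def2-TZVP//B3LYP-D3(BJ)/def2-SVP in the gas phase.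

Where does the transition state lie? The transition state lies at 52% of the stretch of the path in which the bonds change. Judged by how far the bond change has come at the transition state, 39% (under 40% early, over 60% late), the transition state is early; the per cent of the stretch says where it lies on the way, which is another measure. The shape there is s-cis: the non-reacting carbonyl group on C5 has its oxygen on the same side of its bond to C5 as the forming double bond C5-C2.

Where on the stretch is C3-O1 half changed? C3-O1 is half changed at 62% of the stretch of the path in which the bonds change.

Now C3-O1 at the transition state itself: 52% into the stretch of the path in which the bonds change, the electronic energy at B3LYP-D3(BJ)/def2-SVP in the gas phase stands at 3.2 kcal/mol above the minimum at the reactant end of the path; C3-O1 is 1.98 Å long (bond order 0.40). The point at 52% of that stretch is not the path's end: its energy stands 9.3 kcal/mol above the minimum at the product end of the path. The step has a reaction energy in electronic energy between the minima at the two ends of the path at B3LYP-D3(BJ)/def2-SVP in the gas phase that comes to -6.1 kcal/mol.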